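`C[SiH:6](C)[C:7](c1cccnc1)=[O:5]`

Silicon and a carbonyl group sit side by side here: Si6 carries two methyl groups and a hydrogen, and its fourth bond goes straight to the carbonyl carbon C7. C7 holds a double bond to O5, and its remaining bond goes to a pyridine ring. That ring has six members, five carbons and one nitrogen, and one ring carbon separates the nitrogen from the carbon at the point of attachment. The step as drawn is `C[SiH:6](C)[C:7](c1cccnc1)=[O:5]>>C[SiH:6](C)[O:5][C:7]c1cccnc1`. As drawn, from left to right, this step is a 1,2-shift of silicon from carbon to oxygen in an acylsilane. Si6-C7 breaks and Si6-O5 forms. C7-O5 drops to a single bond. The new link, Si6-O5, puts silicon on the oxygen, and O5 now bears two single bonds, one to Si6 and one to C7. C7 now bears two bonds as drawn, one to O5 and one to the ring, with no hydrogen on it and no formal charge. B3LYP-D3(BJ)/def2-SVP, gas phase, for energies, geometries and harmonic frequencies alike; in this class one molecule passes through the saddle point, and both barriers count from the reactant at its lowest located minimum. A barrier with zero-point energy is the electronic barrier plus the change in the energy that vibrations retain at absolute zero. With zero-point energy the barrier of this step reads 35.9 kcal/mol, in electronic energy 36.9 kcal/mol: they differ by the correction, -1.0 kcal/mol. Over 86 counted steps of the class: a median correction of -0.8 kcal/mol, -1.1 kcal/mol to -0.4 kcal/mol for four in five; this step's correction lies inside that range. With 0.8 kcal/mol taken off, the electronic barrier met the barrier with zero-point energy within 0.4 kcal/mol in at least four of five counted steps; the same serves for a further step of the class. What the median correction gives here, 36.1 kcal/mol, misses the computed 35.9 kcal/mol by 0.2 kcal/mol: inside the margin.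

How often such an estimate holds was counted on some computed cases of the class; for further cases it may hold less often.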